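Let us begin with the bonds, read straight from the labelled reaction `C1[NH:7][CH2:2][C:1](=[O:5])[C@H:3]1[OH:6]>>C1[NH:7][CH+:2][C:1]([O-:5])=[CH:3]1.[OH2:6]`. O6-H2 forms. C2-H2 breaks, and O6-C3 breaks. What leaves, then? H2 and the hydroxyl oxygen O6 go off as one molecule of water, `O`. Look at where these atoms sit in `C1[NH:7][CH2:2][C:1](=[O:5])[C@H:3]1[OH:6]`. C2 carries H2 and is bonded to the ring nitrogen N7. C3 carries the hydroxyl group. Both carbons are bonded to the carbonyl carbon C1, one on each side. As for the drawing of what remains, `C1[NH:7][CH+:2][C:1]([O-:5])=[CH:3]1`, C3-C1 rises to a double bond, C1-O5 drops to a single bond, C2 bears a formal positive charge and O5 a formal negative one.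

How do the reacting atoms meet at the saddle point? You can trace them: H2, C2, C1, C3 and O6 form a ring of five atoms there, and the hydrogen passes across it from carbon to oxygen.

Now you need an energy, and an energy needs a convention. Here it is: what follows is electronic energy at B3LYP-D3(BJ)/def2-SVP in the gas phase wherever nothing else is named, with each barrier counted from the minimum at the reactant end of the path. The saddle point and the minima on both sides of it were optimised there, and every other level is a single point on those structures.

How high is the climb to this saddle point? The calculation gives a 69.4 kcal/mol barrier in electronic energy above the minimum at the reactant end of the path at B3LYP-D3(BJ)/def2-SVP in the gas phase. And where does the path end? The calculation gives a reaction energy of 18.1 kcal/mol in electronic energy between the minima at the two ends of the path at B3LYP-D3(BJ)/def2-SVP in the gas phase.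

What does the number do when the level changes? Take the same functional with its dispersion term left out. The calculation then gives a 70.0 kcal/mol barrier in electronic energy above the minimum at the reactant end of the path at B3LYP/def2-SVP//B3LYP-D3(BJ)/def2-SVP in the gas phase, along with a reaction energy of 17.2 kcal/mol in electronic energy between the minima at the two ends of the path at B3LYP/def2-SVP//B3LYP-D3(BJ)/def2-SVP in the gas phase. On the dispersion term itself, at B3LYP-D3(BJ)/def2-SVP, in electronic energy, the D3(BJ) dispersion term moves the barrier, counted from the minimum at the reactant end of the path, by 0.6 kcal/mol, which counts as about the same.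

Next, change both functional and basis set. For the climb the calculation gives a 71.5 kcal/mol barrier in electronic energy above the minimum at the reactant end of the path at ωB97M-V/def2-TZVP//B3LYP-D3(BJ)/def2-SVP in the gas phase. For the end of the path it gives a reaction energy of 22.6 kcal/mol in electronic energy between the minima at the two ends of the path at ωB97M-V/def2-TZVP//B3LYP-D3(BJ)/def2-SVP in the gas phase. How far has the barrier moved against the level of the geometry? As the calculation has it, going from B3LYP-D3(BJ)/def2-SVP to ωB97M-V/def2-TZVP//B3LYP-D3(BJ)/def2-SVP, in electronic energy in the gas phase, raises the barrier, counted from the minimum at the reactant end of the path, by 2.1 kcal/mol.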